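Start with what sits at the reacting atoms in this step: `C/[N:9]=[CH:5]/[CH:3]=[CH:4]\[O:6][C:7](=O)c1ccc(Br)cc1>>C[N:9](/[CH:5]=[CH:3]\[CH:4]=[O:6])[C:7](=O)c1ccc(Br)cc1`. The step drawn here, read from left to right, is a 1,5-shift of an acyl group from oxygen to nitrogen. What do you see at the nitrogen end of the reactant? N9 carries a methyl group and is joined by a double bond to C5, and C5 bears one hydrogen. C3, with one hydrogen of its own, is joined by a single bond to C5 and by a double bond to C4. And at the oxygen end? C4 bears one hydrogen and a single bond to O6, and O6 is the ester oxygen, joined to C7. C7 is the carbonyl carbon of the acyl group: it holds its own carbonyl oxygen, which stands on no list of changing bonds, and a benzene ring with a bromine atom para to C7. As drawn, C5 and O6 stand cis across the double bond between C3 and C4. The chain from N9 to O6 holds five atoms, and the acyl group sits on its O6 end. Which bonds change? N9-C7 forms and O6-C7 breaks. Along the chain, N9-C5 drops to a single bond, C5-C3 rises to a double bond, C3-C4 drops to a single bond, and C4-O6 rises to a double bond. What is new in the product? N9 is now an amide nitrogen, bearing the methyl group, C5 and C7. C4 is now an aldehyde carbon, and N9 and C4 stand cis across the new double bond between C5 and C3. The geometries come from B3LYP-D3(BJ)/def2-SVP; the barriers, electronic energies in the gas phase, count from the reactant at its lowest located minimum. 17.2 kcal/mol at B3LYP/def2-SVP, 12.6 kcal/mol at B3LYP-D3(BJ)/def2-SVP: this step's barrier moves by -4.6 kcal/mol between the two. For that change the class's median is -2.5 kcal/mol over 96 steps computed alike; eight of ten lie between -4.8 kcal/mol and -0.6 kcal/mol; this step lies inside that span. The barrier at B3LYP/def2-SVP with the class's median added came within 2.3 kcal/mol of the barrier at B3LYP-D3(BJ)/def2-SVP in eight of ten or more of these steps: allow for as much on a next step of the class. For this step too the sum came within the allowance: 14.7 kcal/mol, 2.1 kcal/mol from its barrier at B3LYP-D3(BJ)/def2-SVP; without the median added the miss is 4.6 kcal/mol; this step is one of the 96 steps counted.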